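The groups at the reacting atoms can be read straight from the drawing: `C/[CH:6]=[S+:1]/[O-:7].C[C:8]#[C:4]Br>>C[C@H:6]1[S:1][O:7][C:4](Br)=[C:8]1C`. C6 carries a methyl group and one hydrogen, C8 carries a methyl group, and C4 carries a bromine atom, whereas S1 is bonded only to C6 and O7, and O7 only to S1. The left-hand molecule is a chain of three reacting atoms: C6 is doubly bonded to S1, and S1 is singly bonded to O7, with a formal positive charge on S1 and a formal negative charge on O7. The second molecule is an alkyne with a substituent on each carbon of the triple bond C8-C4, the methyl group on C8 and the bromine atom on C4, and neither of these two carbons bears a hydrogen. The step drawn here, read from left to right, is a 1,3-dipolar cycloaddition of a sulfine (a thiocarbonyl oxide) to an alkyne.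

Two bonds form. C6-C8 joins the carbon end of the sulfine to the methyl-bearing alkyne carbon, and O7-C4 joins the oxygen end to the bromine-bearing alkyne carbon. In the same step C6-S1 drops to a single bond, and C8-C4, a triple bond in the reactant, is a double bond in the product. S1-O7 is drawn as a single bond on both sides of the arrow, and the formal charges on S1 and O7 are absent from the product. No bond breaks as drawn: every atom bonded to a neighbour in a reactant remains bonded to that neighbour in the product. At the saddle point the reacting atoms C6, S1, O7, C4 and C8 form a ring of five atoms.

The product is a ring of five atoms, running from C6 through S1, O7, C4 and C8 and back to C6. Its one double bond joins C4 and C8, so the bromine atom stands on an alkene carbon that is also bonded to O7. The two methyl groups stand on the adjacent ring atoms C6 and C8. C6 is now a stereocentre with four different neighbours: the methyl group, the hydrogen, S1 and C8. The drawing gives one configuration at that centre.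

Energies are electronic, at B3LYP-D3(BJ)/def2-SVP in the gas phase, counted from the complex of the two partners; how far a bond has come means the share made of its change in Wiberg bond order between the path's two ends. This step's barrier is 18.5 kcal/mol and its reaction energy -61.2 kcal/mol. At the saddle point C6-C8 measures 2.32 Å (bond order 0.30) and O7-C4 measures 2.13 Å (bond order 0.29). At the saddle point the two forming bonds have come 29% of their way on the mean; its class, 405 steps computed alike, has a median of 30%, with eight of ten from 28% to 31%: this step lies at the lower edge of that span, within a point of its end. Of these steps the half with a reaction energy of -57.5 kcal/mol or under has its saddle points at a median of 29%, the other half at 30%: within a point of each other: in this class the two halves do not part; this step is of the more downhill half. Its class beside two others computed alike, in the order of their median reaction energies; each gives that median and the median of how far the bonds have come at the saddle points: this step's class, 405 steps: -57.5 kcal/mol, 30%; a [3,3]-sigmatropic rearrangement of an allylic cyanate or thiocyanate to an isocyanate or isothiocyanate, 162 steps: -29.8 kcal/mol, 38%; a [2+2] cycloreversion of a beta-lactone to a ketene and a carbonyl compound, 143 steps: +25.4 kcal/mol, 62%. Eight of ten or more of the steps of this step's class keep within 2 points of its median; allow for as much on a next step of the class. The def2-SVP basis is too small for the bonds of oxidised sulfur. With the geometries unchanged, a better level, ωB97M-V/def2-TZVP, gives this step a barrier of 26.5 kcal/mol and a reaction energy of -51.6 kcal/mol. At ωB97M-V/def2-TZVP the median reaction energy for this step's class would be about -50 kcal/mol in place of -57.5 kcal/mol.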